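Exam question: follow the step `C[C@:1](c1cccc(C#N)c1)([CH2:3][CH:8]=[CH2:7])[CH:4]=[CH2:9]>>C/[C:1](c1cccc(C#N)c1)=[CH:4]\[CH2:9][CH2:7][CH:8]=[CH2:3]` from the reactant end to the product end of its path, and state which bonds change, in what order, and how high the barrier stands.

Answer. The reactant has a quaternary carbon at C1. Four groups sit on C1: a methyl group, a phenyl ring with a cyano group in the meta position, a vinyl group made of C4 and C9, and an allyl group made of C3, C8 and C7. The two double bonds of the reactant are C4-C9 and C7-C8. Counting along the chain from C9 gives C9, C4, C1, C3, C8 and C7: six carbons, with a double bond at each end.

The drawn product tells what must change. C3-C1 breaks and C7-C9 forms. C1-C4 rises to a double bond and C8-C3 rises to a double bond, while C4-C9 drops to a single bond and C7-C8 drops to a single bond. In the product C1 carries the methyl group, the ring and a double bond to C4, and C3 is a methylene end joined to C8 by a double bond. The step drawn here, read from left to right, is a Cope rearrangement.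

For the path, energies are given in electronic energy at B3LYP-D3(BJ)/def2-SVP in the gas phase and a barrier is counted from the minimum at the reactant end of the path, unless something else is named. For the bonds, charges are IAO charges and bond orders are Wiberg bond orders in the IAO basis. The atoms to watch are C3 and C1 on one side, C7 and C9 on the other. At 4% of the stretch of the path in which the bonds change, the electronic energy at B3LYP-D3(BJ)/def2-SVP in the gas phase is 17.8 kcal/mol above the minimum at the reactant end of the path, with C7-C9 at 2.78 Å (bond order 0.02), C3-C1 at 1.73 Å (0.85).

Where does the transition state lie? The transition state lies at 50% of the stretch of the path in which the bonds change. At that saddle point the reacting atoms C1, C3, C8, C7, C9 and C4 form a ring of six atoms, in a boat shape: they lie roughly as in the boat form of cyclohexane.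

How high is the barrier? The climb comes out as a 34.5 kcal/mol barrier in electronic energy above the minimum at the reactant end of the path at B3LYP-D3(BJ)/def2-SVP in the gas phase. Beside it stands a 44.3 kcal/mol barrier in electronic energy above the minimum at the reactant end of the path at ωB97M-V/def2-TZVP//B3LYP-D3(BJ)/def2-SVP in the gas phase.

In which order do C3-C1 and C7-C9 change? Along the path C7-C9 lags behind C3-C1. In figures, C3-C1 is half changed at 39% of the stretch of the path in which the bonds change, and C7-C9 is half changed at 62% of that stretch. The path runs in one stage.

How far have the two bonds come at the transition state? At the transition state, C3-C1 is further along than C7-C9. At the transition state the two forming and breaking bonds stand, on average, at 48% of their change in bond order; under 40% counts as early and over 60% as late, so it is central; the per cent of the stretch measures something else, the place on the way.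

Back to C7 and C9, and to C3 and C1. At 96% of the stretch of the path in which the bonds change, the electronic energy at B3LYP-D3(BJ)/def2-SVP in the gas phase is 12.6 kcal/mol above the minimum at the reactant end of the path, with C7-C9 at 1.74 Å (bond order 0.88), C3-C1 at 2.70 Å (0.02). From the point at 96% of that stretch the energy has 18.9 kcal/mol yet to fall to the minimum at the product end of the path. The step has a reaction energy that comes to -6.3 kcal/mol in electronic energy between the minima at the two ends of the path at B3LYP-D3(BJ)/def2-SVP in the gas phase.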